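Bonds to make and break in `C[SiH:3](C)[CH2:9][C:7](CC#N)=[O:6]>>C[SiH:3](C)[O:6][C:7](CC#N)=[CH2:9]`: Si3-O6 forms and Si3-C9 breaks.

As drawn, from left to right, this step is a 1,3-shift of a silyl group from carbon to oxygen.

Reactant: `C[SiH:3](C)[CH2:9][C:7](=[O:6])CC#N` is an open-chain ketone, with no ring anywhere and no formal charge. C7 is the carbonyl carbon, double-bonded to O6, and O6 has no other neighbour. C7 carries two carbon arms. One arm is C9, a methylene carbon with two hydrogens, and C9 is bonded on its other side to Si3. The other arm is a cyanomethyl group: an unlabelled methylene carbon that ends in the cyano group. Si3 carries two methyl groups and one hydrogen beside C9, which makes four substituents on silicon. Read along the chain, Si3, C9, C7 and O6 are four atoms in a row, so silicon and oxygen stand at the two ends of that row, three bonds apart. The new bond joins those two ends.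

In the same step, C9-C7 rises to a double bond and C7-O6 drops to a single bond.

The product is `[CH2:9]=[C:7](CC#N)[O:6][SiH:3](C)C`, an isomer of the reactant, again open-chain and uncharged. O6 now links Si3 and C7, and C9 is now a terminal methylene, double-bonded to C7 and still holding its two hydrogens. Silicon still has four substituents, with O6 in the place C9 held. The two methyl groups and the hydrogen on Si3 stay where they were, and the cyanomethyl arm stays on C7, with none of its bonds among those that change.

The geometries come from B3LYP-D3(BJ)/def2-SVP; the barriers, electronic energies in the gas phase, count from the reactant at its lowest located minimum.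

Between B3LYP-D3(BJ)/def2-SVP and B3LYP-D3(BJ)/def2-TZVP this step's barrier moves by -1.0 kcal/mol: from 36.9 kcal/mol to 35.9 kcal/mol.

Over 118 steps of the class, computed alike, that change has a median of -1.6 kcal/mol; its middle eight tenths run from -2.1 kcal/mol to -1.2 kcal/mol: this step lies over the upper end of that span.

Add the class's median to a barrier at B3LYP-D3(BJ)/def2-SVP: in eight of ten or more of these steps the sum lay within 0.5 kcal/mol of the barrier at B3LYP-D3(BJ)/def2-TZVP; on a next step of the class allow for as much.

This step's own sum, 35.3 kcal/mol, misses its barrier at B3LYP-D3(BJ)/def2-TZVP by 0.6 kcal/mol: more than the allowance; taken as it is, the barrier at B3LYP-D3(BJ)/def2-SVP misses that at B3LYP-D3(BJ)/def2-TZVP by 1.0 kcal/mol; this step is itself among the 118 steps counted.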